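A: Read the drawing before anything else. In `C=C(N(C)C)/[CH:3]=[CH:7]\[CH:5]=[CH:6]/[CH3:9]>>C=C(N(C)C)[CH2:3]/[CH:7]=[CH:5]\[CH:6]=[CH2:9]`, C3 carries one hydrogen and a neighbouring carbon that bears a dimethylamino group and a methylene end. C9 is a methyl end joined to C6, and H9 is one of its three hydrogens. C7, C5 and C6 each carry one hydrogen.

B: Which atoms stand at the two ends of the reacting chain?

A: C9 at one end and C3 at the other, with C6, C5 and C7 between them. On the left of the arrow, C7-C3 and C6-C5 are drawn double. On the right, C5-C7 and C9-C6 are drawn double.

B: Then what has to change in the bonds?

A: H9-C9 breaks and H9-C3 forms. C9-C6 rises to a double bond, C5-C7 rises to a double bond, C6-C5 drops to a single bond and C7-C3 drops to a single bond. The dimethylamino group and the carbon that bears it are drawn alike on both sides.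

A: The step drawn here, read from left to right, is a [1,5]-sigmatropic hydrogen shift.

B: Where was the geometry found?

A: The saddle point and the minima on both sides were optimised at B3LYP-D3(BJ)/def2-SVP in gas phase. Every other level is a single point on those geometries.

B: Then I have three questions. How high is the barrier at the level of the geometries? How far from that number does each of the other levels stand? And what energy separates reactant and product?

A: Shifts come ahead of barriers. What follows is electronic energy at B3LYP-D3(BJ)/def2-SVP in the gas phase, with each barrier counted from the reactant at its lowest located minimum, wherever nothing else is named.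

B: What happens at B3LYP/6-31G(d)?

A: Set against B3LYP-D3(BJ)/def2-SVP, B3LYP/6-31G(d)//B3LYP-D3(BJ)/def2-SVP raises the barrier, counted from the reactant at its lowest located minimum, by 4.9 kcal/mol; both barriers are in electronic energy in the gas phase.

B: And at B3LYP-D3(BJ)/def2-TZVP?

A: Set against B3LYP-D3(BJ)/def2-SVP, B3LYP-D3(BJ)/def2-TZVP//B3LYP-D3(BJ)/def2-SVP raises the barrier, counted from the reactant at its lowest located minimum, by 1.4 kcal/mol; both barriers are in electronic energy in the gas phase.

B: Now M06-2X/def2-TZVP, and then ωB97M-V/def2-TZVP?

A: Set against B3LYP-D3(BJ)/def2-SVP, M06-2X/def2-TZVP//B3LYP-D3(BJ)/def2-SVP raises the barrier, counted from the reactant at its lowest located minimum, by 2.6 kcal/mol; both barriers are in electronic energy in the gas phase. Then the other one: set against B3LYP-D3(BJ)/def2-SVP, ωB97M-V/def2-TZVP//B3LYP-D3(BJ)/def2-SVP raises the barrier, counted from the reactant at its lowest located minimum, by 2.6 kcal/mol; both barriers are in electronic energy in the gas phase.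

B: And the barriers themselves, level by level?

A: On the geometries optimised at B3LYP-D3(BJ)/def2-SVP, the saddle point's and those of the minima on both sides, the barrier in electronic energy above the reactant at its lowest located minimum in the gas phase comes to 38.3 kcal/mol at B3LYP-D3(BJ)/def2-SVP, 43.2 kcal/mol at B3LYP/6-31G(d), 39.7 kcal/mol at B3LYP-D3(BJ)/def2-TZVP, 40.9 kcal/mol at M06-2X/def2-TZVP, 37.3 kcal/mol at PBE0-D3(BJ)/def2-TZVP and 40.9 kcal/mol at ωB97M-V/def2-TZVP.

B: That leaves the energy between the two ends of the step.

A: For the level of the geometries, the calculation arrives at a reaction energy that comes to 4.5 kcal/mol in electronic energy between the reactant and the product, each at its lowest located minimum at B3LYP-D3(BJ)/def2-SVP in the gas phase. The single points open with a reaction energy that comes to 6.1 kcal/mol in electronic energy between the reactant and the product, each at its lowest located minimum at B3LYP/6-31G(d)//B3LYP-D3(BJ)/def2-SVP in the gas phase, and next stands a reaction energy that comes to 4.1 kcal/mol in electronic energy between the reactant and the product, each at its lowest located minimum at B3LYP-D3(BJ)/def2-TZVP//B3LYP-D3(BJ)/def2-SVP in the gas phase. Then come a reaction energy that comes to 3.0 kcal/mol in electronic energy between the reactant and the product, each at its lowest located minimum at M06-2X/def2-TZVP//B3LYP-D3(BJ)/def2-SVP in the gas phase and a reaction energy that comes to 4.2 kcal/mol in electronic energy between the reactant and the product, each at its lowest located minimum at PBE0-D3(BJ)/def2-TZVP//B3LYP-D3(BJ)/def2-SVP in the gas phase. The series closes with a reaction energy that comes to 2.8 kcal/mol in electronic energy between the reactant and the product, each at its lowest located minimum at ωB97M-V/def2-TZVP//B3LYP-D3(BJ)/def2-SVP in the gas phase.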